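Start with what is drawn. In `CCO[C:9]([N:5](C)[CH2:7][CH:3]=[CH2:4])=[CH2:8]` the carbon C9 carries an ethoxy group, the methylene end C8 through a double bond, and the nitrogen N5. N5 in turn bears a methyl group and the allyl chain that runs from C7 through C3 to the terminal methylene C4. The product `CCO/[C:9](=[N:5]\C)[CH2:8][CH2:4][CH:3]=[CH2:7]` has the same atoms joined in another way. The bond C8-C4 forms and the bond N5-C7 breaks. C9-N5 rises to a double bond, C7-C3 rises to a double bond, C8-C9 drops to a single bond, and C3-C4 drops to a single bond. The six reacting atoms close a ring at the transition state, and the shape studied is the boat.

The forecaster reasoned that the ethoxy and amino groups on C9 would push electron density toward C8. It reasoned that the nitrogen lone pair would turn readily into the new double bond, so that the climb should be easier than for a plain allyl vinyl ether. The forecaster also thought the carbon-nitrogen bond would be weaker than a carbon-oxygen bond in its place. Against this, a boat ring was expected to cost extra over a chair. For the energy of reaction, the forecaster argued that the exchange of bond types should pay off, and that the oxygen next to the new imine would add conjugation.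

A word on conventions comes next: what follows is electronic energy at ωB97M-V/def2-TZVP on geometries from B3LYP-D3(BJ)/def2-SVP in the gas phase wherever nothing else is named, with each barrier counted from the reactant at its lowest located minimum. For the boat saddle point the calculation finds a barrier of 39.9 kcal/mol in electronic energy above the reactant at its lowest located minimum at ωB97M-V/def2-TZVP//B3LYP-D3(BJ)/def2-SVP in the gas phase. On the height of the climb, the blind forecast of 30.0 kcal/mol for the barrier in electronic energy above the reactant at its lowest located minimum at ωB97M-V/def2-TZVP//B3LYP-D3(BJ)/def2-SVP in the gas phase was 9.9 kcal/mol too low. The two sides of the equation are separated by a reaction energy in electronic energy between the separate, relaxed molecules of the two sides at ωB97M-V/def2-TZVP//B3LYP-D3(BJ)/def2-SVP in the gas phase that comes to -11.4 kcal/mol. The blind forecast of -18.0 kcal/mol for the reaction energy in electronic energy between the separate, relaxed molecules of the two sides at ωB97M-V/def2-TZVP//B3LYP-D3(BJ)/def2-SVP in the gas phase was 6.6 kcal/mol too low.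

The same saddle point can be quoted in other kinds of energy. With the vibrations at rest included, going from electronic energy to electronic energy with zero-point energy at B3LYP-D3(BJ)/def2-SVP in the gas phase lowers the barrier, counted from the reactant at its lowest located minimum, by 1.1 kcal/mol. The enthalpy of activation is the heat content of the transition state minus that of the reactant, thermal energy included. Here, going from electronic energy to enthalpy at B3LYP-D3(BJ)/def2-SVP in the gas phase lowers the barrier, counted from the reactant at its lowest located minimum, by 1.7 kcal/mol. The next kind yields a barrier of 40.5 kcal/mol in free energy (harmonic, 1 atm) above the reactant at its lowest located minimum at ωB97M-V/def2-TZVP//B3LYP-D3(BJ)/def2-SVP in the gas phase. With the soft vibrations handled differently one has a barrier of 39.8 kcal/mol in free energy (low modes after Grimme, 1 atm) above the reactant at its lowest located minimum at ωB97M-V/def2-TZVP//B3LYP-D3(BJ)/def2-SVP in the gas phase, and at the other standard state a barrier of 39.8 kcal/mol in free energy (low modes after Grimme, 1 M) above the reactant at its lowest located minimum at ωB97M-V/def2-TZVP//B3LYP-D3(BJ)/def2-SVP in the gas phase.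

Then the method is varied: on the geometries optimised at B3LYP-D3(BJ)/def2-SVP, the saddle point's and those of the minima on both sides, the barrier in electronic energy above the reactant at its lowest located minimum in the gas phase comes to 35.1 kcal/mol at B3LYP-D3(BJ)/def2-SVP, 32.6 kcal/mol at B3LYP-D3(BJ)/6-31G(d), 41.1 kcal/mol at ωB97X-D/def2-SVP, 40.4 kcal/mol at ωB97X-D/def2-TZVP and 39.9 kcal/mol at ωB97M-V/def2-TZVP. Against the geometry's own method, in electronic energy in the gas phase, the change from B3LYP-D3(BJ)/def2-SVP to ωB97X-D/def2-SVP//B3LYP-D3(BJ)/def2-SVP raises the barrier, counted from the reactant at its lowest located minimum, by 6.1 kcal/mol. With a continuum around the molecule, going from the gas phase to the SMD (solvation model based on density) continuum model of acetonitrile at B3LYP-D3(BJ)/def2-SVP, in electronic energy, moves the barrier, counted from the reactant at its lowest located minimum, by 0.3 kcal/mol, which counts as about the same; likewise, going from the gas phase to the SMD (solvation model based on density) continuum model of toluene at B3LYP-D3(BJ)/def2-SVP, in electronic energy, moves the barrier, counted from the reactant at its lowest located minimum, by 0.2 kcal/mol, which counts as about the same.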